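`c1(cc(c(OC)nc1)NS(=O)(C)=O)-c1c[c:8]([NH:7][C:4](=[O:5])[CH2:2][CH:3]2CCOCC2)[c:1]2COCc2c1`

C4 carries the carbonyl oxygen O5 and the methylene C2, and C2 leads on to C3 of a tetrahydropyran ring. N7 carries H7 and the aromatic carbon C8. Next to C8 sits C1, where the benzene ring fuses to a ring holding an ether oxygen. Further round that benzene ring hangs a pyridine with a methoxy group and a methanesulfonamide. I draw it whole: `c1(cc(c(OC)nc1)NS(=O)(C)=O)-c1c[c:8]([NH:7][C:4](=[O:5])[CH2:2][CH:3]2CCOCC2)[c:1]2COCc2c1`.

No bond forms or breaks: this is a rotation about the carbon-nitrogen bond in an N-aryl amide. I take C4-N7 as my axis, with the carbonyl at one end and the aryl group at the other. Behind energies and geometries stands a neural network potential named OrbMol v2.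

The drawing leaves me questions. Which atom holds the side of O5 at each end of the motion? How far does the axis stretch on the way? Does N7 keep its three bonds in one plane? Does the carbonyl bond respond? Do the bonds flanking the axis stay put? What does the crossing cost in each direction?

I start with the torsions. The side of O5 is held by C8 before the turn and by H7 after the turn. At the saddle point the dihedral angle O5-C4-N7-H7 comes to 57°; it is about 170° before the turn and about 10° after the turn. The torsion O5-C4-N7-C8 is about 5° before the turn, -68° at the saddle point and about 175° after the turn. At the saddle point C8 and H7 straddle the carbonyl plane and lean toward O5.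

I move to the centre. C4-N7 is 1.37 Å before the turn, 1.45 Å at the saddle and 1.38 Å after the turn. C4-O5 moves from 1.21 Å through 1.20 Å at the saddle point to 1.22 Å. The total of the bond angles around N7 moves from 358° through about 335° at the saddle point to 359°.

I look outward. The group joined through C8-N7 turns as well, and at the saddle point the tilt about C8-N7, counted from flat, comes to about 35°; it is about 50° before the turn and about 70° after the turn. C4-C2 turns as well on the way, and the dihedral angle N7-C4-C2-C3 is about 150° before the turn, -177° in the transition structure and about -125° after the turn.

OrbMol v2 imitates ωB97M-V with def2-TZVPD. I turn to the energies.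

Barriers count from the starting form, in gas-phase electronic energy. The path crosses a saddle point 16.0 kcal/mol above the start.

The path began from a single initial conformer. Counted from the start, the final form is 3.5 kcal/mol higher. I also read off a return barrier of 12.5 kcal/mol.

Only one of the two ways over the top was computed.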